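`C=CC[N+:6](=[CH2:8])[O-:5].C1CC1[CH:4]=[CH2:1]>>C=CC[N:6]1[CH2:8][CH2:1][C@@H:4](C2CC2)[O:5]1`

`C=CC[N+:6](=[CH2:8])[O-:5].COC(=O)O[CH:4]=[CH2:1]>>C=CC[N:6]1[CH2:8][CH2:1][C@H:4](OC(=O)OC)[O:5]1`

Taken from left to right as drawn, the one reaction is a 1,3-dipolar cycloaddition of a nitrone to an alkene and so is the other.

Both members start from one and the same nitrone, `C=CC[N+:6](=[CH2:8])[O-:5]`: N6 carries an allyl group, a double bond to the methylene carbon C8 and a single bond to O5, with a formal positive charge on N6 and a formal negative charge on O5. Beside it on the left-hand side stands an alkene with its double bond between the methylene carbon C1 and the methine carbon C4: `C1CC1[CH:4]=[CH2:1]` in the cyclopropyl member, `COC(=O)O[CH:4]=[CH2:1]` in the methoxycarbonyloxy member. The right-hand side of each is a single molecule, `C=CC[N:6]1[CH2:8][CH2:1][C@@H:4](C2CC2)[O:5]1` for the cyclopropyl member and `C=CC[N:6]1[CH2:8][CH2:1][C@H:4](OC(=O)OC)[O:5]1` for the methoxycarbonyloxy member, with a saturated ring of five atoms and no formal charges. The ring runs N6, C8, C1, C4, O5. Two bonds are new in it: C8-C1 and O5-C4. C8-N6 drops to a single bond, and C1-C4 drops to a single bond; no link between two atoms of the left-hand side is gone altogether. The one group changed is the substituent on C4: cyclopropyl in the one member and methoxycarbonyloxy, bound through its oxygen, in the other. On the left-hand side it sits on the alkene carbon C4, on the right-hand side on the ring atom C4, which also carries O5: each time on an atom whose bonds change.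

Which member has the lower, that is the more negative, reaction energy is said only for differences above 1.0 kcal/mol; the four reaction energies are electronic energies, computed for the gas phase; the structures of reactants and products were optimised once, at B3LYP-D3(BJ)/def2-SVP, and both levels use them; one definition serves both members: right-hand side less left-hand side, taken between the separate, relaxed molecules of the two sides.

The cyclopropyl member has a reaction energy of -31.9 kcal/mol at B3LYP-D3(BJ)/def2-SVP, the methoxycarbonyloxy member one of -39.2 kcal/mol, so that the methoxycarbonyloxy member lies 7.3 kcal/mol lower.

The cyclopropyl member's reaction energy at ωB97M-V/def2-TZVP amounts to -35.7 kcal/mol, the methoxycarbonyloxy member's to -42.5 kcal/mol; the difference comes to 6.8 kcal/mol, and the lower value belongs to the methoxycarbonyloxy member.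

The methoxycarbonyloxy member's reaction energy less the cyclopropyl member's equals the energy of an exchange on paper, in which the methoxycarbonyloxy member's reaction runs forwards and the cyclopropyl member's backwards.

As the level changes, the cyclopropyl member's reaction energy shifts by -3.8 kcal/mol, the methoxycarbonyloxy member's by -3.3 kcal/mol; that takes the difference from -7.3 kcal/mol to -6.8 kcal/mol: a change of 0.5 kcal/mol.

For 278 pairs from 342 reactions of the class, this change of level shifts a reaction energy by 3.6 kcal/mol and the difference within a pair by 0.8 kcal/mol, median sizes; in eight pairs out of ten the difference changes by at most 1.7 kcal/mol; 191 pairs can be ranked at B3LYP-D3(BJ)/def2-SVP, and at ωB97M-V/def2-TZVP the ranking is unchanged in 161, reversed in 1 and lost, as too close, in 29; that count includes this pair.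

Looking ahead to the next pair of this class, take the difference at ωB97M-V/def2-TZVP to be its value at B3LYP-D3(BJ)/def2-SVP: within 1.7 kcal/mol of that value eight times out of ten; of the 191 ranked pairs the ranking survives in 161; single reaction energies are shifted at least twice as much, 3.6 kcal/mol against 0.8 kcal/mol in the median; whether either level is right in itself, these counts do not say.

This pair: a change of 0.5 kcal/mol in the difference, within the 1.7 kcal/mol that covers eight pairs in ten; the ranking is the same both times: the methoxycarbonyloxy member lies lower at B3LYP-D3(BJ)/def2-SVP and at ωB97M-V/def2-TZVP.

How often such an estimate holds was counted on some computed cases of the class; for further cases it may hold less often.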